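`COC(OC)[C:3]#[N+:8][S-:1].CS[CH:4]=[CH2:5]>>COC(OC)[C:3]1=[N:8][S:1][CH2:5][C@H:4]1SC`

`[CH:3]#[N+:8][S-:1].CS[CH:4]=[CH2:5]>>CS[C@H:4]1[CH:3]=[N:8][S:1][CH2:5]1`

Taken from left to right as drawn, the one reaction is a 1,3-dipolar cycloaddition of a nitrile sulfide to an alkene and so is the other.

One swap separates the two: the dimethoxymethyl member has a dimethoxymethyl group on C3 where the hydrogen member has a hydrogen atom. Left-hand side, both members: a nitrile sulfide, the chain C3-N8-S1, with C3 triple-bonded to N8, a formal positive charge on N8 and a formal negative charge on S1. Beside it stands the alkene partner, whose C4 carries a methylthio group and is double-bonded to the terminal methylene carbon C5. Right-hand side, both members: one neutral molecule with a five-membered ring of C3, N8, S1, C5 and C4. Two bonds are new there: C3-C4 forms and S1-C5 forms. C3-N8 is triple on the left-hand side and double on the right-hand side. C4-C5 drops to a single bond. No bond is lost outright, and the formal charges on N8 and S1 are gone. The changed group sits directly on C3 on each side, an atom whose bonds change: the nitrile carbon on the left-hand side, the ring carbon double-bonded to N8 on the right-hand side. In the dimethoxymethyl member it is joined to C3 through its central carbon, which bears two methoxy groups and a hydrogen; those oxygens are one atom removed from C3.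

The same structures, those optimised at B3LYP-D3(BJ)/def2-SVP, are used at both levels; two reaction energies within 1.0 kcal/mol of each other are too close to call; otherwise the more negative one is named as the lower; the reaction energies compared are electronic ones, for the gas phase; right-hand side less left-hand side, taken between the separate, relaxed molecules of the two sides: that is either member's reaction energy.

Taken at B3LYP-D3(BJ)/def2-SVP, the reaction energy is -48.3 kcal/mol in the dimethoxymethyl member's case and -46.0 kcal/mol in the hydrogen member's, so that the dimethoxymethyl member lies 2.3 kcal/mol lower.

For the reaction energy at ωB97M-V/def2-TZVP the calculation returns -54.1 kcal/mol for the dimethoxymethyl member and -52.3 kcal/mol for the hydrogen member; the difference comes to 1.8 kcal/mol, and the lower value belongs to the dimethoxymethyl member.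

The difference, the hydrogen member's reaction energy less the dimethoxymethyl member's, is what a formal exchange would cost or give: the hydrogen member's reaction forwards together with the dimethoxymethyl member's backwards.

On going from B3LYP-D3(BJ)/def2-SVP to ωB97M-V/def2-TZVP the reaction energy of the dimethoxymethyl member shifts by -5.8 kcal/mol, the one of the hydrogen member by -6.3 kcal/mol; with its sign, the difference is +2.3 kcal/mol before and +1.8 kcal/mol after the change, 0.5 kcal/mol apart.

From 621 reactions of this class 1,131 pairs were formed and counted: by size, reaction energies shift by 7.4 kcal/mol in the median and differences change by 0.5 kcal/mol; eight in ten differences change by no more than 1.1 kcal/mol; 879 pairs can be ranked at B3LYP-D3(BJ)/def2-SVP, and at ωB97M-V/def2-TZVP the ranking is unchanged in 798, reversed in none and lost, as too close, in 81; that count includes this pair.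

Given a further pair from this class, take the difference as it stands at B3LYP-D3(BJ)/def2-SVP and use that value at ωB97M-V/def2-TZVP: eight pairs out of ten stay within 1.1 kcal/mol; the ranking is kept in 798 of 879 ranked pairs; the 0.5 kcal/mol of a difference compares with 7.4 kcal/mol for a reaction energy on its own: at least double; agreement between the two settings is counted; the accuracy of either level is a separate matter.

This pair's own difference changes by 0.5 kcal/mol between the two settings, within the rule's 1.1 kcal/mol; at B3LYP-D3(BJ)/def2-SVP as at ωB97M-V/def2-TZVP, the lower reaction energy belongs to the dimethoxymethyl member.

How often such an estimate holds was counted on some computed cases of the class; for further cases it may hold less often.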